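The bonds to be made and broken carry their atom labels in the drawing: `C[c:8]1[cH:9]o[c:2](N)[c:1]1N>>C[C:8]1=[C:1](N)[C@:2]2(N)O[C@@H:9]21`. A class here gathers steps in which the same bonds change; in this step a carbon-carbon bond forms, an aromatic carbon-carbon bond becomes a double bond, two aromatic carbon-carbon bonds become single bonds and two aromatic carbon-oxygen bonds become single bonds; its fellow members are steps that start from one molecule, from a public data set, recomputed here. For the class it counts which bonds change and which of them share an atom, nothing else in the molecule; no member has more than 10 non-hydrogen atoms. The bond to make is C2-C9, and it joins the two carbons that flank the ring oxygen of the starting material. That starting material is a furan carrying an amino group on C2, a second amino group on C1 and a methyl group on C8, with a hydrogen on C9. Drawn with localised double bonds, the five-membered ring has them at C2-C1 and C8-C9. Starting material and product are isomers. C2-C1 drops to a single bond, C8-C9 drops to a single bond, and C1-C8 rises to a double bond. The product is a bicyclic compound built from two new rings: a four-membered carbon ring of C1, C2, C9 and C8, and a three-membered ring of C2, C9 and the oxygen, with C2-C9 shared between them. C2 now bears its amino group, the oxygen, C1 and C9, and C9 bears its hydrogen, the oxygen, C8 and C2, both as saturated stereocentres. The double bond at C1-C8 carries the amino group on C1 and the methyl group on C8. In this class one molecule passes through the saddle point; its barriers here are measured from the minimum at the reactant end of the path, at B3LYP-D3(BJ)/def2-SVP, on that level's own geometries and harmonic frequencies, the gas ideal at 1 atm, 298.15 K. A free energy of activation holds more than the electronic barrier: the changes in zero-point energy and thermal enthalpy, and the entropy change times minus the temperature. The electronic barrier of this step, 87.9 kcal/mol, becomes 84.8 kcal/mol in free energy: the correction amounts to -3.1 kcal/mol. The entropy term alone comes to -0.3 kcal/mol: a single molecule keeps its translation and nearly all its rotation on the way to the saddle point. 57 of this class's steps give a median correction of -2.7 kcal/mol; their middle four fifths span -3.5 kcal/mol to -1.8 kcal/mol; the step told here lies inside that range. A margin of 0.9 kcal/mol around the electronic barrier less 2.7 kcal/mol took in at least four in five of these steps: keep it for a further step. 87.9 kcal/mol less 2.7 kcal/mol leaves 85.2 kcal/mol; computed: 84.8 kcal/mol; the gap, 0.4 kcal/mol, lies inside the margin.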